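`[Pd+:2]<-1([CH2:3][CH2:6]c2c[nH]c(c2)-c2nccc3c2nc(N)[nH]3)<-[P:5](CC[P:1]1(c1ccccc1)c1ccccc1)(c1ccccc1)c1ccccc1`

Next to Pd2 sit P1 and P5 on the one side and the alkyl carbon C3 on the other, and C3 leads to C6, which carries H6 and a heteroaromatic arm. That arm begins with a pyrrole ring, attached to C6 through a ring carbon, and goes on to a pyridine ring fused to an imidazole ring that bears an amino group. Here is the step: `[Pd+:2]<-1([CH2:3][CH2:6]c2c[nH]c(c2)-c2nccc3c2nc(N)[nH]3)<-[P:5](CC[P:1]1(c1ccccc1)c1ccccc1)(c1ccccc1)c1ccccc1>>[PdH+:2]<-1<-2(<-[P:1](CC[P:5]1(c1ccccc1)c1ccccc1)(c1ccccc1)c1ccccc1)<-[CH:6](=[CH2:3]2)c1c[nH]c(-c2nccc3[nH]c(nc23)N)c1`

What happens here is the loss of a beta hydrogen from a cationic palladium alkyl to the metal. At the start Pd2 bears bis(diphenylphosphino)ethane. Both energies and geometries stem from the neural network potential OrbMol v2.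

Which atoms take part? As drawn, Pd2-H6 forms, and C6-H6 breaks; C6 joins Pd2 as part of the bound alkene. The heteroaromatic arm keeps every one of its bonds from start to end, with the action held at the metal, C3, C6 and H6. What does the drawing leave open around the metal? At the start H6 and C6 are held by Pd2 in an agostic contact that is not drawn. And how do the groups stand around Pd2? At the start C3 stands across Pd2 from P5, at the end the former H6 from P1, and no rearranged form was computed. What charge does the whole carry? The system carries one positive charge in all, with no counterion.

Now walk along the path, and begin with the hydrogen on the move. C6-H6 passes from 1.21 Å in the first minimum to 1.67 Å at the saddle point. Pd2-H6 is 1.60 Å in the transition state and 1.57 Å in the second minimum. What does C6 do on the metal while H6 travels? Pd2-C6 runs from 2.31 Å in the first minimum to 2.29 Å at the transition state. And C3, the carbon at the other end of the chain? Pd2-C3 goes from 2.04 Å in the first minimum to 2.14 Å in the transition state and to 2.32 Å in the second minimum. What becomes of the bond between these carbons? In the first minimum C3-C6 is 1.49 Å, at the saddle point 1.41 Å, in the second minimum 1.37 Å. Turn next to the phosphorus atoms, starting with the one drawn as P5. Pd2-P5 passes from 2.35 Å in the first minimum to 2.29 Å at the saddle point and to 2.24 Å in the second minimum. Pd2-P1 reads 2.32 Å in the transition state, against 2.25 Å in the first minimum and 2.36 Å in the second minimum.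

OrbMol v2 approximates ωB97M-V/def2-TZVPD; a small network taught at this level on like steps corrected its electronic energies. What, then, does the step cost you? Gas-phase electronic energy is meant, measured from the first minimum, except where stated. You read a climb of 2.3 kcal/mol in electronic energy to the saddle point, and beside it 2.3 kcal/mol as the free energy of activation at 298 K and one atmosphere (Grimme's treatment of low modes). A single starting conformer lies behind the barrier. And where does the path end? Counted from the start, the final form is 2.5 kcal/mol lower in electronic energy. In free energy at 298 K, end minus start is -2.0 kcal/mol. The thermal terms were taken from the potential without the correction. How far can you lean on these figures? In one direction, forward or back, the barrier is near the error of the method. Zero-point energy is missing from the electronic energies, while a hydrogen moves in this step. The other steps of the cycle were not computed.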